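At the reactant end of the path no bond has started to change, and the two molecules on the left-hand side of this reaction are present as drawn: `C/[N+:4]([CH2-:5])=[CH:9]/C#N.CS[C:3]#[C:6]C>>CS[C:3]1=[C:6](C)[CH2:5][N:4](C)[C@H:9]1C#N`. The step drawn here, read from left to right, is a 1,3-dipolar cycloaddition of an azomethine ylide to an alkyne.

The ylide `[CH2-:5]/[N+:4](C)=[CH:9]\C#N` has three reacting atoms in a row: C5, N4 and C9. C5 is a methylene carbon with two hydrogens, and it carries the formal negative charge. N4 carries the formal positive charge and a methyl group, and a double bond joins it to C9 as drawn. C9 bears one hydrogen and a cyano group. One end of this unit therefore has hydrogens alone, and the other has the cyano group.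

The alkyne `C[C:6]#[C:3]SC` has a triple bond between C3 and C6, and neither carbon bears a hydrogen. C3 bears a methylthio group, attached through sulfur, and C6 bears a methyl group.

Two bonds form: C9-C3 and C5-C6. Each joins one end of the ylide to one alkyne carbon. The new bond C9-C3 links the carbon with the cyano group to the carbon with the methylthio group. The new bond C5-C6 links the methylene carbon to the carbon with the methyl group. None of the bonds drawn in the partners breaks. C3-C6, a triple bond in the alkyne, stands as a double bond in the product.

The product `CS[C:3]1=[C:6](C)[CH2:5][N:4](C)[C@H:9]1C#N` holds a five-membered ring with one nitrogen. Going round it from the nitrogen, the atoms are N4, C5, C6, C3 and C9. The formal charges are gone, and N4 is now a neutral nitrogen with three single bonds: to C5, to C9 and to its methyl group. Every substituent stays on its atom. The methylthio group and the methyl group stand on the two ends of the ring double bond, and C5 is a ring methylene. C9 keeps its hydrogen and its cyano group, lies between N4 and C3, and is a stereocentre, drawn as one configuration.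

How far have C9-C3 and C5-C6 come at the saddle point, and where does that stand among steps of the same class?

A bond's progress is the share made of its change in Wiberg bond order from end to end of the path; the energies, electronic, in the gas phase, at B3LYP-D3(BJ)/def2-SVP, count from the complex of the two partners. The barrier comes to 9.7 kcal/mol, the reaction energy to -63.5 kcal/mol. The saddle point in numbers: C9-C3 2.56 Å (bond order 0.18) and C5-C6 2.31 Å (bond order 0.26). On the mean the two forming bonds have come 22% of their way at the saddle point; the 123 steps of its class computed alike show a median of 21%, eight of ten between 15% and 23%: this step lies at the upper edge of that span, within a point of its end. Of these steps the half with a reaction energy of -67.2 kcal/mol or under has its saddle points at a median of 19%, the other half at 22%: in this class the bonds have come less far at the saddle points of the more downhill steps; this step is of the less downhill half. Beside two other classes computed alike, from the most downhill on, each with its median reaction energy and the median of how far the bonds have come at its saddle points: this step's own class, 123 steps: -67.2 kcal/mol, 21%; 90 steps of the kind a [3,3]-sigmatropic rearrangement of an allylic imidate to an amide (the Overman type): -19.1 kcal/mol, 45%; 67 steps of the kind a [1,7]-sigmatropic hydrogen shift: -3.7 kcal/mol, 49%. In this step's class the bonds have come within 6 points of the class's median in eight of ten or more of the steps: so much to allow for on a next step of the class; less far the more downhill that next step is.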